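`C[N+:6](C)([CH2:4][CH:5]=[CH2:2])[CH-:7][c:9]1c(F)c(F)c(F)c(F)c1F>>C[N:6](C)[C@@H:7]([CH2:2][CH:5]=[CH2:4])[c:9]1c(F)c(F)c(F)c(F)c1F`

`C[N+:6](C)([CH2:4][CH:5]=[CH2:2])[CH-:7][c:9]1cc(F)cc(F)c1>>C[N:6](C)[C@H:7]([CH2:2][CH:5]=[CH2:4])[c:9]1cc(F)cc(F)c1`

As drawn, from left to right, either reaction is a [2,3]-sigmatropic rearrangement of an allylic sulfonium or ammonium ylide.

One thing differs between the pentafluorophenyl member and the 3,5-difluorophenyl member: the aryl ring on C7. In the pentafluorophenyl member all five free ring carbons carry fluorine. In the 3,5-difluorophenyl member only the two carbons meta to C9 do, and the other three carry hydrogen: the two flanking C9 and the one para to it. C9 is the ring carbon bonded to C7. That puts the varied group directly on an atom that gains a bond, and none of its fluorines stands on a reacting atom.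

Each reactant is an ammonium ylide. N6 has the formal plus charge and four carbon substituents: two methyl groups, the allyl carbon C4, and C7. C7 has the formal minus charge, one hydrogen and the ring. The allyl chain runs from C4 through C5 to the terminal methylene C2, with the double bond between C5 and C2.

In both reactions the new bond C2-C7 forms and C4-N6 breaks. Along the chain, C2-C5 drops to a single bond and C5-C4 rises to a double bond.

Each product is a neutral tertiary amine with no formal charges. C7 now holds N6 with its two methyl groups, the ring, one hydrogen and C2. The chain on C7 runs from C2 through C5 to a terminal methylene at C4.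

Both members' barriers are counted from the reactant at its lowest located minimum; no structure is optimised anew for either level: the geometries are those of B3LYP-D3(BJ)/def2-SVP; a gap is called only where it is larger than 1.0 kcal/mol; every barrier below is an electronic energy in the gas phase.

For the pentafluorophenyl member the barrier at B3LYP-D3(BJ)/def2-SVP is 2.3 kcal/mol, for the 3,5-difluorophenyl member it is 1.3 kcal/mol: the two lie 1.0 kcal/mol apart, too close to call.

At ωB97M-V/def2-TZVP, the pentafluorophenyl member has a barrier of 8.4 kcal/mol and the 3,5-difluorophenyl member one of 6.1 kcal/mol, a gap of 2.3 kcal/mol with the 3,5-difluorophenyl member as the lower.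

The pentafluorophenyl member's barrier moves by +6.1 kcal/mol from B3LYP-D3(BJ)/def2-SVP to ωB97M-V/def2-TZVP, the 3,5-difluorophenyl member's by +4.8 kcal/mol; the gap, the 3,5-difluorophenyl member's barrier less the pentafluorophenyl member's, goes from -1.0 kcal/mol to -2.3 kcal/mol: a move of 1.3 kcal/mol.

Among 30 counted pairs that 38 reactions of the class form, a single barrier moves by a median of 5.4 kcal/mol, the gap of a pair by a median of 1.3 kcal/mol, signs left aside; eight of ten gaps stay within 2.1 kcal/mol; where the gap is called at B3LYP-D3(BJ)/def2-SVP, in 15 pairs, the order holds at ωB97M-V/def2-TZVP in 11, turns in 1 and is too close to call in 3; this pair is one of those counted.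

When a further pair of the class is taken up, the gap at ωB97M-V/def2-TZVP is estimated as the gap at B3LYP-D3(BJ)/def2-SVP, plus or minus 2.1 kcal/mol in eight cases of ten; a single barrier is another matter: its median move, 5.4 kcal/mol, is at least twice the gap's, 1.3 kcal/mol; these numbers leave aside how near either level comes to the truth.

This pair's own move of the gap, 1.3 kcal/mol, lies within the 2.1 kcal/mol that covers eight cases of ten; and an order that cannot be called at B3LYP-D3(BJ)/def2-SVP is called at ωB97M-V/def2-TZVP: the lower barrier is the 3,5-difluorophenyl member's.

How often such an estimate holds was counted on some computed cases of the class; for further cases it may hold less often.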